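Two aldehydes come first, each meeting the same bromofuran, and nothing is taken on trust. One reaction is `Br[c:7]1o[cH:9][cH:8][cH:3]1.FC[CH:2]=[O:5]>>FC[C@H:2]1[C@H:9]2O[C@:7](Br)([CH:3]=[CH:8]2)[O:5]1`, with a fluorine on the methylene carbon bonded to C2. The other is `Br[c:7]1o[cH:9][cH:8][cH:3]1.c1cc(C[CH:2]=[O:5])co1>>Br[C@:7]12O[C@H:9]([CH:8]=[CH:3]1)[C@@H:2](Cc1ccoc1)[O:5]2`, with a 3-furyl ring on that carbon.

What has to be known before any number? What the two share. In each, the furan carbon C9 bonds to the aldehyde carbon C2, and the bromine-bearing carbon C7 bonds to the aldehyde oxygen O5. So C9-C2 and C7-O5 form, and the reacting atoms make a ring of six atoms at the transition state. As drawn, C2-O5 drops to a single bond, C9-C8 and C3-C7 each drop to a single bond, and C8-C3 rises to a double bond. The product carries the old furan oxygen as a bridge between C7 and C9, with bromine still on C7.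

Three further partners enter the same reaction: `[O:5]=[CH:2]Cc1ccco1`, `COC(=O)OC[CH:2]=[O:5]` and `[O:5]=[CH:2]CC(F)F`. What changes between the five? A single group on the methylene carbon bonded to C2, and that carbon is itself outside the reacting atoms. The drawings give two groups. In the fluoro and methoxycarbonyloxy members the methylene carbon carries a fluorine or an oxygen; in the 2-furyl, 3-furyl and difluoromethyl members it carries a carbon. The two furyl members differ in the ring position that bears the methylene.

How high are the barriers, then, and do these two groups separate on them? A convention has to stand before any height can be told. Here the level is ωB97M-V/def2-TZVP//B3LYP-D3(BJ)/def2-SVP in the gas phase, energies are told in electronic energy and a barrier is measured from the separated molecules, save where something else is named. Each member's transition state is the exo one; the endo paths are not compared here. In rising order of the barrier in electronic energy above the separated molecules at ωB97M-V/def2-TZVP//B3LYP-D3(BJ)/def2-SVP in the gas phase: the fluoro member, 20.7 kcal/mol; the methoxycarbonyloxy member, 21.9 kcal/mol, and the difluoromethyl member, 22.5 kcal/mol, and the 2-furyl member, 22.8 kcal/mol, about the same; the 3-furyl member, 24.8 kcal/mol. The five span a range of 4.1 kcal/mol between the lowest and the highest value of the barrier in electronic energy above the separated molecules at ωB97M-V/def2-TZVP//B3LYP-D3(BJ)/def2-SVP in the gas phase in the series.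

A spread is a number without a source. What has to be known next is what the transition states look like, and then what else varies from member to member. By bond order is meant the Wiberg bond order in the IAO basis, by charge the IAO charge, at B3LYP-D3(BJ)/def2-SVP.

How far apart are the reacting atoms? The optimised structures have 1.82 Å for C9-C2 and 2.06 Å for C7-O5 at the transition state of the 3-furyl member, 1.83 Å for C9-C2 and 2.05 Å for C7-O5 at the transition state of the 2-furyl member and 1.84 Å for C9-C2 and 2.05 Å for C7-O5 at the transition state of the methoxycarbonyloxy member. The remaining two have 1.83 Å for C9-C2 and 2.06 Å for C7-O5 at the transition state of the fluoro member and 1.85 Å for C9-C2 and 2.07 Å for C7-O5 at the transition state of the difluoromethyl member.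

Which of the two new bonds has gone further in the pair we began with? At the transition state of the 3-furyl member, C7-O5 is less advanced than C9-C2, and C9-C2 is further along than C7-O5 at the transition state of the fluoro member. And where on the path does the saddle point lie? The transition state is central in all five members.

Now one atom, the aldehyde carbon, the place nearest the varied group. What charge does it carry at the saddle point? The calculation has C2 with a charge of 0.14 e at the transition state of the 3-furyl member, C2 with a charge of 0.14 e at the transition state of the 2-furyl member and C2 with a charge of 0.13 e at the transition state of the methoxycarbonyloxy member. Beside these stand C2 with a charge of 0.12 e at the transition state of the fluoro member and C2 with a charge of 0.14 e at the transition state of the difluoromethyl member.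

One quantity is still open: how does each product compare in energy with its separated molecules? The question goes to each aldehyde in turn, and the opening answer is a reaction energy for the 3-furyl member of -2.0 kcal/mol in electronic energy between the separate, relaxed molecules of the two sides at ωB97M-V/def2-TZVP//B3LYP-D3(BJ)/def2-SVP in the gas phase. Beside it stands a reaction energy for the 2-furyl member of -3.1 kcal/mol in electronic energy between the separate, relaxed molecules of the two sides at ωB97M-V/def2-TZVP//B3LYP-D3(BJ)/def2-SVP in the gas phase. Next comes a reaction energy for the methoxycarbonyloxy member of -2.8 kcal/mol in electronic energy between the separate, relaxed molecules of the two sides at ωB97M-V/def2-TZVP//B3LYP-D3(BJ)/def2-SVP in the gas phase. The calculation then has a reaction energy for the fluoro member of -3.5 kcal/mol in electronic energy between the separate, relaxed molecules of the two sides at ωB97M-V/def2-TZVP//B3LYP-D3(BJ)/def2-SVP in the gas phase. There remains a reaction energy for the difluoromethyl member of -2.4 kcal/mol in electronic energy between the separate, relaxed molecules of the two sides at ωB97M-V/def2-TZVP//B3LYP-D3(BJ)/def2-SVP in the gas phase.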